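What does this ring give up when it loses dihydrogen, and how high is the barrier for that?

Let us start from the drawing: `CC(=O)O[C:6]1=[CH:2][CH2:9]N(C)[CH2:4]1>>CC(=O)O[c:6]1[cH:2][cH:9]n(C)[cH:4]1.[H][H]`. The step drawn here, read from left to right, is a loss of dihydrogen from a five-membered ring (a 1,4-elimination across the ring).

Read the reactant, `CC(=O)O[C:6]1=[CH:2][CH2:9]N(C)[CH2:4]1`, group by group. Its ring has five members, four carbons and one nitrogen, and they run in the sequence C6, C2, C9, the nitrogen, C4, and back to C6. The two hydrogens that react are H9 and H4. H9 sits on C9 and H4 sits on C4. Both of these carbons are methylene carbons, so each also bears a second hydrogen, which stays in place. C9 and C4 are each bonded directly to the ring nitrogen, and that nitrogen carries a methyl group.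

Now look at the other side of the ring. The one double bond of the ring joins C2 and C6. C2 bears a single hydrogen and is bonded to C9. C6 bears an acetate group, attached through its single-bonded oxygen, and is bonded to C4. The two reacting carbons are therefore flanked by different neighbours: C9 by a carbon with a hydrogen, C4 by the carbon with the acetate group.

Now the bonds. C9-H9 breaks and C4-H4 breaks. H9-H4 forms, and this new bond is the whole of the second product, `[H][H]`. Inside the ring, C2-C6 drops to a single bond, while C9-C2 rises to a double bond and C6-C4 rises to a double bond. What is new in `CC(=O)O[c:6]1[cH:2][cH:9]n(C)[cH:4]1` is a pyrrole ring, in which C9 and C4 each bear one hydrogen.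

Both barriers count from the reactant at its lowest located minimum, at B3LYP-D3(BJ)/def2-SVP, with geometries and harmonic frequencies of that level, as an ideal gas at 298.15 K and 1 atm; in this class one molecule passes through the saddle point. A Gibbs free energy of activation adds to the electronic barrier the changes in zero-point energy, thermal enthalpy and, times minus the temperature, entropy. In electronic energy 47.4 kcal/mol, in free energy 43.0 kcal/mol: this reaction's correction comes to -4.4 kcal/mol. 159 reactions counted for the class: a median correction of -4.1 kcal/mol, four in five between -4.8 kcal/mol and -3.7 kcal/mol; here it lies inside that range. What to try on a further reaction of the class: take off 4.1 kcal/mol, allow a margin of 0.7 kcal/mol; at least four cases in five stayed inside that. What the median correction gives here, 43.3 kcal/mol, misses the computed 43.0 kcal/mol by 0.3 kcal/mol: inside the margin.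

How often such an estimate holds was counted on some computed cases of the class; for further cases it may hold less often.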